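What did the forecaster have to go on? The drawn structures, the list of bonds that change, and the question. It had no geometry, no energy, no bond order. I put myself in the same seat.

The reactant is `C[C:2](=O)[C:3](C)(CO)[CH3:6]`. I read it atom by atom. C2 is the carbonyl carbon of the acetyl group. C3 is the quaternary carbon next to it. C3 bears two methyl groups and a hydroxymethyl group. C6 is one of those methyl carbons, and H6 sits on it. The products are `C[CH:2]=O` and `C[C:3](CO)=[CH2:6]`. I set the two sides next to each other. C2-H6 forms. C6-H6 breaks. C3-C2 breaks. C3-C6 rises to a double bond. The reacting atoms H6, C6, C3 and C2 make a ring of four atoms at the transition state. One molecule stands on one side, two on the other.

Now the forecaster's reasoning. The forecaster reasoned that a hydrogen bridging two carbons only two bonds apart would be orbitally awkward. It reasoned further that the breaking carbon-carbon bond would be a plain sigma bond, and mistakenly saw nothing next to it to weaken it, though the carbonyl group at C2 and the branching at C3 both weaken it somewhat. The forecaster judged that the groups on C3 would give only some help. The hydroxymethyl group was thought to be a spectator. On these reasons the forecaster expected a barrier in the range it associated with uncatalysed four-centre hydrogen shifts between carbons. The forecaster also assumed that the products would lie above the reactant in energy. From that and from the small ring it concluded that the transition state should be late. It therefore expected C3-C2 to be well stretched there. The hydrogen was expected to stand roughly between its two carbons, somewhat closer to C2.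

The RGD1 data set reports no path followed from this saddle point at a DFT level; it assigned the saddle point to this reaction with a trained classifier. The saddle point and the energies are the set's: electronic energies at B3LYP-D3/TZVP in the gas phase, each side as the set optimised it, each molecule on its own. Ours, at B3LYP-D3(BJ)/def2-SVP on the set's geometries, are the bond orders (Wiberg, IAO basis) and the IAO charges.

I begin with the geometry of the four-atom ring. I take the forming bond to hydrogen, and the optimised saddle point has C2-H6 measuring 1.26 Å at the transition state. On this distance, the forecast of 1.38 Å for C2-H6 was 0.12 Å too long, which counts as a hit. Its partner is the bond that breaks at the methyl carbon, and C2-H6 at the transition state, 1.26 Å, is shorter than C6-H6, 1.57 Å.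

Next the carbon-carbon bond. In the calculation I find C3-C2 measuring 1.86 Å at the transition state. The forecast of 2.15 Å for C3-C2 was 0.29 Å too long.

Lengths are one view of the ring. Bond orders are the other. The ring shows C2-H6 with a bond order of 0.57 and C3-C2 with a bond order of 0.55. For the two breaking bonds, the bond order of C3-C2 at the transition state, 0.55, is larger than that of C6-H6, 0.28. The bond that gains double-bond character appears as C3-C6 with a bond order of 1.19 at the transition state.

How far has each bond come? For the two bonds to hydrogen: C2-H6 has made 63% of its change in bond order, and C6-H6 has made 71% of its change in bond order. For the carbon-carbon bond, C3-C2 has made 42% of its change in bond order. I set the carbon-carbon bond against each of the others. C2-H6 is further along than C3-C2 at the transition state. C6-H6 is further along than C3-C2 at the transition state. Over the set, on average the three forming and breaking bonds stand at 59% of their change in bond order at the transition state. Regarding the position of the saddle point, the blind forecast that the transition state would be late does not hold: this is a central transition state.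

Now the energies. The two sides differ by a 29.7 kcal/mol reaction energy. For the back reaction the data set has a reverse barrier of 55.3 kcal/mol above the separate products. In the forward direction the computed climb is a barrier above the reactant that comes to 85.0 kcal/mol. Here the blind forecast of 75.0 kcal/mol for the barrier was 10.0 kcal/mol too low.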